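Which bonds have to be made and broken in `COC(=O)[C:7]([C:1](C(=O)C(F)(F)F)=[CH2:4])=[N+:9]=[N-:8]>>COC(=O)[C:7]1=[C:1](C(=O)C(F)(F)F)[CH2:4][N:8]=[N:9]1`, and how high is the barrier?

One bond has to be made, C4-N8, and none has to be broken outright. As drawn, from left to right, this step is a 1,5-electrocyclisation of a vinyldiazo compound to a 3H-pyrazole.

Read the reactant along its chain. C7 is the diazo carbon: it bears the methyl ester group and is double-bonded to N9, and N9 is double-bonded to the terminal N8. As drawn, N9 carries a positive formal charge and N8 a negative one. A single bond joins C7 to C1. C1 bears a ketone carbonyl whose carbon holds a trifluoromethyl group, and C1 is double-bonded to C4, a methylene end with two hydrogens. The chain C4, C1, C7, N9, N8 has five atoms, and its two ends are the methylene carbon and the terminal nitrogen. C4-N8 forms between these ends. C4-C1 drops to a single bond. C1-C7 rises to a double bond. The link from C7 to N9 is drawn single in the product, and both formal charges are gone. What is new in the product is a five-membered ring: C4 is now a ring methylene group between C1 and N8, and the new carbon-carbon double bond carries the ester group on C7 and the ketone on C1.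

On geometries from B3LYP-D3(BJ)/def2-SVP throughout: electronic energies in the gas phase, with barriers from the reactant at its lowest located minimum. From B3LYP/def2-SVP to B3LYP-D3(BJ)/def2-SVP this step's barrier goes from 28.7 kcal/mol to 28.6 kcal/mol: by -0.1 kcal/mol. Over 65 steps of the class, computed alike, that change has a median of -0.3 kcal/mol; its middle eight tenths run from -0.7 kcal/mol to -0.1 kcal/mol: this step lies at the upper edge of that span. A small median move, -0.3 kcal/mol: the allowance is what to mind; for a next step of this class computed alike, add the class's median to its barrier at B3LYP/def2-SVP and allow 0.4 kcal/mol either way for the barrier at B3LYP-D3(BJ)/def2-SVP: it held in eight of ten or more of these steps. For this step the sum of 28.7 kcal/mol and the median is 28.4 kcal/mol; the barrier at B3LYP-D3(BJ)/def2-SVP is 28.6 kcal/mol, 0.2 kcal/mol away, within the allowance; without the median the distance is 0.1 kcal/mol; for this one step adding the median widens the miss. This step belongs to the 65 steps counted.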